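Take `C[SiH:2](C)[CH2:6][CH:7]=[O:4]>>C[SiH:2](C)[O:4][CH:7]=[CH2:6]` and list the bonds that have to be made and broken: Si2-O4 forms and Si2-C6 breaks. Those are the two bonds that the silicon atom trades. The step drawn here, read from left to right, is a 1,3-shift of a silyl group from carbon to oxygen. The other two bonds of the chain have to change as well, and the drawings show how. C6-C7 rises to a double bond. C7-O4 drops to a single bond. Neither of those two breaks: C6, C7 and O4 stay joined in the same sequence on both sides of the arrow, and only the silicon changes its partner.

Start with what goes in. The reactant is an aldehyde with a dimethylsilyl group on the carbon next to the carbonyl. Reading it atom by atom, Si2 bears two methyl groups and one hydrogen, and its fourth bond runs to C6. C6 is a methylene carbon, with two hydrogens, standing between Si2 and C7. C7 is the aldehyde carbon: it bears one hydrogen and carries O4 as a doubly bonded oxygen, with nothing else on O4.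

What comes out is a silyl enol ether. Si2 keeps both methyl groups and its hydrogen, and its fourth bond now runs to O4. O4 has two single bonds, to Si2 and to C7. C7 still bears its one hydrogen and is now a vinyl carbon. C6 still bears its two hydrogens and has become the methylene end of the carbon-carbon double bond, with Si2 gone from it.

The list of substituents is plain. Neither carbon of the chain carries an alkyl or aryl group, and the only groups on silicon are the two methyl groups and the hydrogen. Those three are bystanders as drawn: none of their bonds appears among those that change. Both structures are neutral, with no formal charge on any atom, and they are isomers: one molecule goes in, one comes out, and no reagent, base or catalyst is drawn on either side of the arrow.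

A bond's progress is the share made of its change in Wiberg bond order from end to end of the path; the energies, electronic, in the gas phase, at B3LYP-D3(BJ)/def2-SVP, count from the minimum at the reactant end of the path. The barrier comes to 33.8 kcal/mol, the reaction energy to -10.2 kcal/mol. The saddle point in numbers: Si2-O4 2.00 Å (bond order 0.41) and Si2-C6 2.29 Å (bond order 0.38). There the two forming and breaking bonds have come 55% of their way on the mean; in its class, 136 steps computed alike, the median is 54% and eight of ten lie between 52% and 55%: this step lies at the upper edge of that span, within a point of its end. Up to a reaction energy of -7.9 kcal/mol, their median, these steps make up the more downhill half, with saddle points at a median of 53%; the other half at 54%: within a point of each other: in this class the two halves do not part; this step is of the more downhill half. Three classes computed alike, in the order of their median reaction energies, each with that median and with the median of how far the bonds have come at its saddle points: a Diels-Alder reaction, 3,898 steps: -35.0 kcal/mol, 35%; a 4 pi electrocyclic ring closure of a pentadienyl cation, 180 steps: -21.1 kcal/mol, 29%; this step's class, 136 steps: -7.9 kcal/mol, 54%. A next step of this step's class has 2 points to allow for around the class's median: eight of ten or more of its steps keep within that.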